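`C[Se@:9]([C@@H:7](C#N)[CH3:3])=[O:5]`

Take H3-O5, which has to be made, and H3-C3 and C7-Se9, which have to be broken, in this reaction: `C[Se@:9]([C@@H:7](C#N)[CH3:3])=[O:5]>>N#C[CH:7]=[CH2:3].C[Se:9][OH:5]`. The step drawn here, read from left to right, is a selenoxide syn elimination. What do you start from? The reactant `[CH3:3][C@H:7](C#N)[Se@@:9](C)=[O:5]` is a selenoxide: Se9 carries a methyl group, O5 and C7, and C7 carries the cyano group, one hydrogen and the methyl carbon C3. Both Se9 and C7 are drawn as stereocentres. What do you end with? Two molecules. One is `[CH2:3]=[CH:7]C#N`, an alkene with the cyano group on C7 and a methylene end at C3. The other is `C[Se:9][OH:5]`, with O5 as a hydroxyl oxygen on Se9, beside a methyl group. You see H3 pass from C3 to O5, and C7-Se9 is lost. C3-C7 rises to a double bond, and Se9-O5 drops to a single bond. At the transition state, the reacting atoms H3, C3, C7, Se9 and O5 form a ring of five atoms. The geometries come from B3LYP-D3(BJ)/def2-SVP and stay the same at both levels; the energies are electronic, in the gas phase; by reaction energy is meant the difference between the separate, relaxed molecules of the two sides. The reaction energy of this step is -3.7 kcal/mol at B3LYP/def2-SVP, 2.5 kcal/mol at B3LYP-D3(BJ)/def2-SVP: a shift of +6.2 kcal/mol; the reaction energy's sign turns between the two levels. Over 99 counted steps of this class, the median shift is +8.2 kcal/mol, with eight of ten between +6.4 kcal/mol and +11.7 kcal/mol; among those counted, this step lies under that span. For a further step of this class, add 8.2 kcal/mol to the value at B3LYP/def2-SVP, and the result estimates its reaction energy at B3LYP-D3(BJ)/def2-SVP; the margin is 3.5 kcal/mol, that span's farthest reach from its median; the margin is on the shift between the two levels alone, not on how accurate either level is. On this step: -3.7 kcal/mol plus 8.2 kcal/mol gives 4.5 kcal/mol; the value computed at B3LYP-D3(BJ)/def2-SVP is 2.5 kcal/mol; the difference, 2.0 kcal/mol, is inside the margin; a step beyond the span's end nearer the median can still lie inside the margin, which is the span's longer side.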